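Let us start with what is on the board. The hydrogen member is `C=[C:5]([OH:7])[O:2][CH:4]=O>>C=[C:5]=[O:2].O=[CH:4][OH:7]`, and the hydroxy member is `C=[C:5]([OH:7])[O:2][C:4](=O)O>>O=[C:4](O)[OH:7].C=[C:5]=[O:2]`. C5 carries a methylene end, the hydroxyl oxygen O7 and the oxygen O2. O2 links C5 to C4, and C4 bears a carbonyl oxygen. The remaining group on C4 is all that differs between our two drawings: a hydrogen in one, a hydroxyl group in the other. That group stands directly on a reacting atom. At C4, C4-O7 forms and C4-O2 breaks. C5-O7 breaks as well, and C5-O2 rises to a double bond. We are left with `C=[C:5]=[O:2]` in both cases, beside `O=[CH:4][OH:7]` or `O=[C:4](O)[OH:7]`. The reacting atoms C5, O2, C4 and O7 form a ring of four atoms at the transition state.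

What should the group on C4 do? The forecaster reasoned that what matters would be how readily C4 accepts O7. It pictured the hydrogen member with a small formyl carbon that should be quite electrophilic. The forecaster argued that C4 of the hydroxy member would start out with two donor oxygens. It expected that adding O7 would cost that carbon its delocalization. The extra hydroxyl group should also make C4 a weaker electrophile toward O7. The forecaster concluded that the hydrogen member would have the lower barrier, and it also guessed a figure for the gap between the two.

The level is ωB97M-V/def2-TZVP//B3LYP-D3(BJ)/def2-SVP in the gas phase and the energies are given in electronic energy, unless something else is named; a barrier is counted from the minimum at the reactant end of the path. On the order of the two barriers, the blind forecast that the hydrogen member would have the lower barrier holds: the barrier in electronic energy above the minimum at the reactant end of the path at ωB97M-V/def2-TZVP//B3LYP-D3(BJ)/def2-SVP in the gas phase for the hydroxy member, 52.7 kcal/mol, is higher than that for the hydrogen member, 49.2 kcal/mol. The blind forecast of 3.0 kcal/mol for the gap by which the hydrogen member would lie below the other, both barriers taken in electronic energy above the minimum at the reactant end of the path at ωB97M-V/def2-TZVP//B3LYP-D3(BJ)/def2-SVP in the gas phase, came out 0.5 kcal/mol too small, which counts as a hit. Across the pair, the barrier in electronic energy above the minimum at the reactant end of the path at ωB97M-V/def2-TZVP//B3LYP-D3(BJ)/def2-SVP in the gas phase of the hydroxy member lies 3.5 kcal/mol above that of the hydrogen member.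

Let us now draw the saddle point for each member. Bond orders are Wiberg bond orders in the IAO basis, at B3LYP-D3(BJ)/def2-SVP. The drawing for the hydrogen member takes lengths of 1.63 Å for C4-O7 and 1.95 Å for C4-O2 and 1.59 Å for C5-O7 at the transition state of the hydrogen member. Beside it, the drawing for the hydroxy member takes lengths of 1.62 Å for C4-O7 and 1.89 Å for C4-O2 and 1.56 Å for C5-O7 at the transition state of the hydroxy member.

We go back to C4, where the group stands, and ask about the bond that breaks there. C4-O2 at the transition state of the hydroxy member, 1.89 Å, is shorter than that bond at the transition state of the hydrogen member, 1.95 Å. The forming bond C4-O7 and the overall progress come next. The two members are about the same in the C4-O7 distance, the mean share of their change in bond order that the three forming and breaking bonds have made and the synchronicity, all at the transition state.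

How do the bonds stand against each other inside each member? In the hydrogen member, at the transition state of the hydrogen member, C4-O2 is further along than C4-O7, and at the transition state of the hydrogen member, C5-O7 is less advanced than C4-O2. In the hydroxy member, C4-O2 at the transition state of the hydroxy member, 1.89 Å, is longer than C4-O7, 1.62 Å, and C4-O2 at the transition state of the hydroxy member, 1.89 Å, is longer than C5-O7, 1.56 Å.

Where on the path do these saddle points stand? The transition state is central in both members. And where does the step end? The reaction energy in electronic energy between the minima at the two ends of the path at ωB97M-V/def2-TZVP//B3LYP-D3(BJ)/def2-SVP in the gas phase for the hydrogen member, 1.2 kcal/mol, and that for the hydroxy member, 1.5 kcal/mol, are about the same.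

Two barriers remain for the board. The hydrogen member has a barrier for the hydrogen member of 51.7 kcal/mol in electronic energy above the minimum at the reactant end of the path at B3LYP-D3(BJ)/def2-SVP in the gas phase. The hydroxy member has a barrier for the hydroxy member of 52.4 kcal/mol in electronic energy above the minimum at the reactant end of the path at B3LYP-D3(BJ)/def2-SVP in the gas phase.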